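Student: In `[CH2:6]=[O+:8][O-:9].C[C:7](c1ccccc1)=[CH2:4]>>C[C@:7]1(c2ccccc2)[O:9][O:8][CH2:6][CH2:4]1`, which bonds have to be made and broken, and what sits at the atoms that react?

Tutor: The bonds to make are C6-C4 and O9-C7. As drawn, from left to right, this step is a 1,3-dipolar cycloaddition of a carbonyl oxide to an alkene. Nothing drawn on the left is cut outright. C6-O8 drops to a single bond, and C4-C7 drops to a single bond. On the left stands the carbonyl oxide `[CH2:6]=[O+:8][O-:9]`, a chain of three atoms: the methylene carbon C6, the middle oxygen O8 with a formal positive charge, and the end oxygen O9 with a formal negative charge. Its partner is the alkene `[CH2:4]=[C:7](C)c1ccccc1`. One alkene carbon, C4, is a methylene end with two hydrogens. The other, C7, bears a methyl group and a phenyl group. On the right stands one molecule, `C[C@@:7]1(c2ccccc2)[CH2:4][CH2:6][O:8][O:9]1`, a five-membered ring of three carbons and two oxygens, with no formal charges. Around that ring, C7 is bonded to O9, O9 to O8, O8 to C6, C6 to C4, and C4 back to C7. The neighbours of C7 are now the methyl group, the phenyl group, O9 and C4, and the drawing gives this carbon one configuration.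

Electronic energies in the gas phase are used throughout; one set of geometries, optimised at B3LYP-D3(BJ)/def2-SVP, serves both levels; a reaction energy is the difference between the separate, relaxed molecules of the two sides. This step's reaction energy is -62.6 kcal/mol at B3LYP/def2-SVP and -67.8 kcal/mol at B3LYP-D3(BJ)/def2-SVP: the reaction energy shifts by -5.2 kcal/mol. Among the 241 steps counted for this class, shifts run from -6.5 kcal/mol to -4.5 kcal/mol in eight cases of ten, with a median of -5.2 kcal/mol; among those counted, this step lies inside that span. For a further step of this class, its reaction energy at B3LYP/def2-SVP less 5.2 kcal/mol stands for the one at B3LYP-D3(BJ)/def2-SVP, usually to within 1.3 kcal/mol, that span's farthest reach from its median; such a margin covers the move from one level to the other and says nothing of the error left at the second. Worked on this step, -62.6 kcal/mol less 5.2 kcal/mol makes -67.8 kcal/mol: the value at B3LYP-D3(BJ)/def2-SVP, to the tenth.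

How often such an estimate holds was counted on some computed cases of the class; for further cases it may hold less often.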